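What sits on the reacting atoms, before any energy is asked for? Take the reaction of the (methoxycarbonyl)methyl member as drawn: `COC(=O)[CH:6]=[N+:9]=[N-:4].COC(=O)C[C:3]#[C:8]C>>COC(=O)C[C:3]1=[C:8](C)[C@@H:6](C(=O)OC)[N:9]=[N:4]1`. The diazo compound `COC(=O)[CH:6]=[N+:9]=[N-:4]` is common to all four members. Its carbon C6 bears one hydrogen and the ester group, and C6 is double-bonded to N9, which carries the formal positive charge. N9 is in turn double-bonded to the terminal nitrogen N4, which carries the formal negative charge. The partner is an alkyne. Its carbon C8 bears a methyl group in every member, and its carbon C3 bears the group that varies. Two bonds form, C6-C8 and N4-C3, and they close a ring of five atoms: C3, C8, C6, N9 and N4. In the product as drawn, C6-N9 drops to a single bond, and the triple bond between C3 and C8 becomes a double bond. C6 keeps its hydrogen and its ester group.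

What differs, and how close does it stand to the reacting atoms? The difference lies in the group on C3, and each of the four groups is joined to C3 through a carbon atom. In the (methoxycarbonyl)methyl member, `C[C:8]#[C:3]CC(=O)OC`, that carbon is a methylene, and the ester group is bonded to it. In the propyl member, `C[C:8]#[C:3]CCC`, it is a methylene too, at the head of an unbranched chain of three carbons. In the 2-pyridyl member, `C[C:8]#[C:3]c1ccccn1`, it belongs to a six-membered ring, with the ring nitrogen directly beside it. In the isopropyl member, `C[C:8]#[C:3]C(C)C`, it carries two methyl groups, and the branch point is the atom bonded to C3. The drawn attachment therefore sorts the members into three kinds: two with a methylene on C3, one with a ring carbon and one with a branched carbon.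

Does a change at C3 reach the barrier, and what could the structures alone lead one to guess? The forecaster reasoned that charge and unpaired character would build up at C3, and that whatever group stood there would govern the barrier. The forecaster expected that the flat 2-pyridyl ring would spread out that character and lower the empty orbital of the alkyne, and that this member would have the lowest barrier. The forecaster reasoned that the ester of the (methoxycarbonyl)methyl group would withdraw electron density through one carbon, so this member should come next. The forecaster thought that the propyl group would bring no activation, and that its barrier would stand a little higher. The forecaster judged that the two methyl groups of the isopropyl group would obstruct the approach of N4, and that this group would also donate electron density. That member should then have the highest barrier of the four.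

Before such a ranking can be tested, the terms of the comparison have to be fixed. Accordingly, what follows is electronic energy at ωB97M-V/def2-TZVP on geometries from B3LYP-D3(BJ)/def2-SVP in the gas phase, with each barrier counted from the separated molecules, wherever nothing else is named.

How high are the four barriers? The blind forecast that the barriers would rise in the order the 2-pyridyl member, the (methoxycarbonyl)methyl member, the propyl member and the isopropyl member stays open: the calculation does not settle it: in rising order of the barrier in electronic energy above the separated molecules at ωB97M-V/def2-TZVP//B3LYP-D3(BJ)/def2-SVP in the gas phase: the 2-pyridyl member, 20.4 kcal/mol, and the isopropyl member, 20.9 kcal/mol, and the (methoxycarbonyl)methyl member, 21.0 kcal/mol, and the propyl member, 21.1 kcal/mol, about the same. Across the series the calculation leaves a range of 0.7 kcal/mol between the lowest and the highest value of the barrier in electronic energy above the separated molecules at ωB97M-V/def2-TZVP//B3LYP-D3(BJ)/def2-SVP in the gas phase in the series.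

What else moves from member to member, and can each quantity be checked on its own? Begin with the whole reaction, where the calculation yields a reaction energy of -49.8 kcal/mol in electronic energy between the separate, relaxed molecules of the two sides at ωB97M-V/def2-TZVP//B3LYP-D3(BJ)/def2-SVP in the gas phase for the (methoxycarbonyl)methyl member. Beside it stands a reaction energy of -48.8 kcal/mol in electronic energy between the separate, relaxed molecules of the two sides at ωB97M-V/def2-TZVP//B3LYP-D3(BJ)/def2-SVP in the gas phase for the propyl member. A third value is a reaction energy of -50.8 kcal/mol in electronic energy between the separate, relaxed molecules of the two sides at ωB97M-V/def2-TZVP//B3LYP-D3(BJ)/def2-SVP in the gas phase for the 2-pyridyl member. The fourth is a reaction energy of -48.7 kcal/mol in electronic energy between the separate, relaxed molecules of the two sides at ωB97M-V/def2-TZVP//B3LYP-D3(BJ)/def2-SVP in the gas phase for the isopropyl member.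

The remaining questions concern the saddle point itself, and their terms need fixing as well: bond orders are Wiberg bond orders in the IAO basis and charges are IAO charges, at B3LYP-D3(BJ)/def2-SVP. How far have the new bonds come at that point? In the calculation, the two forming bonds have made 29% of their change in bond order on average at the transition state of the (methoxycarbonyl)methyl member, and the two forming bonds have made 28% of their change in bond order on average at the transition state of the propyl member. Likewise, the two forming bonds have made 28% of their change in bond order on average at the transition state of the 2-pyridyl member, and the two forming bonds have made 28% of their change in bond order on average at the transition state of the isopropyl member. The transition state is early in all four members.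

A mean can hide a great deal, so the single bonds need a look of their own. What separates C6 from C8 at that point? In rising order of the length of C6-C8 at the transition state: the 2-pyridyl member, 2.18 Å; the (methoxycarbonyl)methyl member, 2.27 Å, and the propyl member, 2.27 Å, and the isopropyl member, 2.29 Å, about the same. Do the two new bonds keep pace with each other, or does the mean conceal a gap between them? In rising order of the synchronicity at the transition state: the 2-pyridyl member, 0.82; the propyl member, 0.97, and the (methoxycarbonyl)methyl member, 0.98, and the isopropyl member, 0.98, about the same. At the transition state of the isopropyl member, C6-C8 and N4-C3 are about equally far along.

One question remains: what charge do the atoms of the new bonds carry at the saddle point? Take the terminal nitrogen to start with: in rising order of the charge on N4 at the transition state: the (methoxycarbonyl)methyl member, -0.07 e, and the isopropyl member, -0.07 e, and the propyl member, -0.07 e, about the same; the 2-pyridyl member, -0.04 e. For the alkyne carbon that bears the methyl group, the calculation has a charge of -0.04 e on C8 at the transition state of the (methoxycarbonyl)methyl member and a charge of -0.06 e on C8 at the transition state of the propyl member. The same atom completes the set with a charge of -0.03 e on C8 at the transition state of the 2-pyridyl member and a charge of -0.06 e on C8 at the transition state of the isopropyl member.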